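The groups on and next to the reacting atoms are all in the drawing: `C[N+:3](C)([C@@H:9](C1CC1)[CH:1]=[CH2:8])[O-:6]>>C[N:3](C)[O:6][CH2:8]/[CH:1]=[CH:9]\C1CC1`. The step drawn here, read from left to right, is a [2,3]-Meisenheimer rearrangement of an allylic amine oxide. In the reactant N3 carries a formal plus charge and four substituents: two methyl groups, the oxide oxygen O6 with its formal minus charge, and C9. C9 is a drawn stereocentre bearing one hydrogen, a cyclopropyl group and the vinyl carbon C1. C1 is a methine joined by a double bond to C8, the terminal methylene. O6 and C8 are the two ends that meet: C8-O6 forms, and C9-N3 breaks in the same step. Along the three-carbon chain, C8-C1 drops to a single bond and C1-C9 rises to a double bond. In the product both formal charges are gone, and N3 is a neutral nitrogen bonded to O6, which now bears the methylene C8. C9 is now an alkene carbon with one hydrogen and the cyclopropyl group, and that group is drawn cis to C8 across the new double bond. The geometries come from B3LYP-D3(BJ)/def2-SVP; the barriers, electronic energies in the gas phase, count from the reactant at its lowest located minimum. 26.0 kcal/mol at M06-2X/def2-TZVP, 24.9 kcal/mol at ωB97M-V/def2-TZVP: this step's barrier moves by -1.1 kcal/mol between the two. In its class the 91 steps computed alike have a median move of -1.5 kcal/mol; eight of ten moves range from -1.9 kcal/mol to +0.1 kcal/mol: this step lies inside that span. The allowance is larger than the size of the class's median move, -1.5 kcal/mol, and carries more weight; for a next step computed alike, put the ωB97M-V/def2-TZVP barrier at the M06-2X/def2-TZVP barrier plus the class's median, allowance 1.6 kcal/mol: it held in eight of ten or more of these steps. With no median added, this step's two barriers, 26.0 kcal/mol and 24.9 kcal/mol, are 1.1 kcal/mol apart; once the median is added the distance is 0.4 kcal/mol (the sum: 24.5 kcal/mol): within the allowance. This step belongs to the 91 steps counted.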